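Read off the drawn structures, the four-carbon partner `[CH2:2]=[CH:6][CH:4]=[CH2:7]` carries nothing but hydrogen on its reacting atoms, with C2 and C7 as its methylene ends. The other partner, `[CH2:1]=[C:3](C)C(C)=O`, has an unsubstituted methylene end at C1, while C3 bears both a methyl group and an acetyl group. Two bonds form: C2-C1 forms and C7-C3 forms. A six-membered carbocycle results, `CC(=O)[C@:3]1(C)[CH2:7][CH:4]=[CH:6][CH2:2][CH2:1]1`, in which C3 is a quaternary carbon. In the drawn product C6-C4 rises to a double bond, whereas C2-C6, C4-C7 and C1-C3 each drop to a single bond. The reacting atoms form a ring of six atoms at the transition state, which is endo, with the acetyl carbonyl group s-cis to the reacting C1-C3 double bond.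

The forecaster reasoned that the acetyl group would pull electron density from the alkene and so help the addition. It reasoned that the methyl group on C3 would work against this, and it expected the barrier to lie toward the top of its range for that reason. For the reaction energy, the forecaster argued that exchanging two pi bonds for two sigma bonds in an unstrained ring should release much energy. The quaternary centre was thought to cost something and to return something through branching.

A convention is needed at this point: barriers are counted from the separated molecules; unless something else is named they are given in electronic energy, in the gas phase, at ωB97M-V/def2-TZVP//B3LYP-D3(BJ)/def2-SVP. For this saddle point the calculation gives a 19.2 kcal/mol barrier in electronic energy above the separated molecules at ωB97M-V/def2-TZVP//B3LYP-D3(BJ)/def2-SVP in the gas phase. On that quantity, the blind forecast of 20.0 kcal/mol for the barrier in electronic energy above the separated molecules at ωB97M-V/def2-TZVP//B3LYP-D3(BJ)/def2-SVP in the gas phase came out 0.8 kcal/mol too high, which counts as a hit. The blind forecast of -41.0 kcal/mol for the reaction energy in electronic energy between the separate, relaxed molecules of the two sides at ωB97M-V/def2-TZVP//B3LYP-D3(BJ)/def2-SVP in the gas phase came out 3.3 kcal/mol too high.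

The same saddle point can be quoted in other kinds of energy. With vibrations included, going from electronic energy to electronic energy with zero-point energy at B3LYP-D3(BJ)/def2-SVP in the gas phase raises the barrier, counted from the separated molecules, by 1.9 kcal/mol. Next, going from electronic energy to enthalpy at B3LYP-D3(BJ)/def2-SVP in the gas phase moves the barrier, counted from the separated molecules, by 1.0 kcal/mol, which counts as about the same. A further step along the series: going from electronic energy to free energy (harmonic, 1 atm) at B3LYP-D3(BJ)/def2-SVP in the gas phase raises the barrier, counted from the separated molecules, by 14.8 kcal/mol. With the low modes treated separately, the saddle point stands at a 34.2 kcal/mol barrier in free energy (low modes after Grimme, 1 atm) above the separated molecules at ωB97M-V/def2-TZVP//B3LYP-D3(BJ)/def2-SVP in the gas phase. A standard state is the reference amount at which every species is counted, and for dissolved species it is by convention a molar concentration in place of a reference pressure. On the molar standard state, the computed value is a 32.2 kcal/mol barrier in free energy (harmonic, 1 M) above the separated molecules at ωB97M-V/def2-TZVP//B3LYP-D3(BJ)/def2-SVP in the gas phase.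

The level of theory remains to be varied on fixed geometries: with the saddle point and the minima on both sides kept as optimised at B3LYP-D3(BJ)/def2-SVP, the barrier in electronic energy above the separated molecules in the gas phase comes to 12.1 kcal/mol at B3LYP-D3(BJ)/def2-SVP, 16.2 kcal/mol at B3LYP-D3(BJ)/def2-TZVP, 18.1 kcal/mol at ωB97X-D/6-311+G(d,p), 16.0 kcal/mol at ωB97X-D/def2-SVP and 19.2 kcal/mol at ωB97M-V/def2-TZVP.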